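The bonds to be made and broken take their names from the atom labels of the reaction as drawn, `C/[N:8]=[C:7](\C(F)(F)F)[CH-:9][N+:4]#[C:3]c1ccccc1Cl>>C[n:8]1[c:7](C(F)(F)F)[cH:9][n:4][c:3]1-c1ccccc1Cl`. As drawn, from left to right, this step is a ring closure of a C-imidoyl nitrile ylide to an imidazole. One bond has to be made, C3-N8, and none has to be broken. The backbone of the reactant runs N8, C7, C9, N4, C3, and the new bond joins its two ends. N8 carries a methyl group. C3 carries a chlorophenyl group, whose chlorine stands on the ring carbon next to the point of attachment. C7 bears the trifluoromethyl group, and C9 bears one hydrogen. The reactant has a formal negative charge on C9 and a formal positive charge on N4; the product has no formal charges. C7-N8, a double bond in the reactant, drops to a single bond in the product. C9-C7, a single bond in the reactant, rises to a double bond. C3-N4 is triple in the reactant and double in the product. C3 has two neighbours in the reactant, N4 and an aryl carbon, and N8 becomes its third in the product. N8 ends up bonded to its methyl carbon, to C7 and to C3. The product is built on a five-membered ring of three carbons and two nitrogens. A solvent model enters by single points alone, on the geometries optimised in the gas phase; every barrier is taken from the reactant at its lowest located minimum; every barrier here is an electronic energy at B3LYP-D3(BJ)/def2-SVP. For this step the calculation gives a barrier of 1.1 kcal/mol in the gas phase and of 1.5 kcal/mol in a conductor-like polarizable continuum model of toluene: the change of medium shifts the barrier by +0.4 kcal/mol. Taking the 77 counted steps of the class together, the barrier shifts by a median of +0.5 kcal/mol, in eight of ten steps by +0.2 kcal/mol to +0.7 kcal/mol; this step, itself counted, lies within that span. As for a further step of this class, add 0.5 kcal/mol to its barrier in the gas phase to estimate the one in the conductor-like model of toluene, in most cases within 0.3 kcal/mol, the span's greatest distance from the median; the margin is as wide as the shift scatters in the class and says nothing of a model's accuracy; with 0.3 kcal/mol of margin on 0.5 kcal/mol, eight cases of ten share the sign of the shift, while its size runs from +0.2 kcal/mol to +0.7 kcal/mol: which way is settled, how far is not. Taking this step as the case, 1.1 kcal/mol plus 0.5 kcal/mol is 1.6 kcal/mol, while the conductor-like model of toluene gives 1.5 kcal/mol, and that leaves 0.1 kcal/mol, inside the margin; with nothing added the gap would be 0.4 kcal/mol.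

How often such an estimate holds was counted on some computed cases of the class; for further cases it may hold less often.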